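The step as drawn is `CO[C:6](=[O:1])[CH-:8][N+:3]#[C:5]C(F)(F)F>>CO[c:6]1[o:1][c:5](C(F)(F)F)[n:3][cH:8]1`. As drawn, from left to right, this step is a ring closure of a C-acyl nitrile ylide to an oxazole.

One bond has to be made, C5-O1, and the drawing shows no atom leaving its partner. Three further bonds change their drawn order in the same step. C6-O1 drops to a single bond. C8-C6 rises to a double bond. C5-N3, a triple bond in the reactant, is a double bond in the product. The reactant is an open chain running O1, C6, C8, N3, C5. C6 is the carbonyl carbon of a methyl ester, with O1 as its carbonyl oxygen and a methoxy group as its other oxygen substituent. C8 bears one hydrogen and the formal negative charge. N3 bears the formal positive charge. C5 carries a trifluoromethyl group. The new bond joins the two ends of this chain. The product is a neutral five-membered ring of O1, C5, N3, C8 and C6, and it carries neither formal charge.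

The zero of every barrier is the reactant at its lowest located minimum; one level serves throughout, B3LYP-D3(BJ)/def2-SVP, and the energies are electronic; a solvent model enters by single points alone, on the geometries optimised in the gas phase. The barrier of this step is 8.4 kcal/mol in the gas phase, 9.0 kcal/mol in a conductor-like polarizable continuum model of toluene: a change of +0.6 kcal/mol. Looking at all 38 counted steps of this class, the median shift of the barrier is +0.6 kcal/mol; eight of ten lie between +0.3 kcal/mol and +0.9 kcal/mol; this step belongs to those counted and lies within that span. Turning to a further step of this class, the barrier in the conductor-like model of toluene is estimated as the one in the gas phase plus 0.6 kcal/mol; the margin that goes with the estimate is 0.3 kcal/mol (so far does the span reach from its median); the margin takes up the spread of the shift: how near a continuum model comes to a real solvent is another matter. Put to this step, the rule gives 8.4 kcal/mol plus 0.6 kcal/mol, or 9.0 kcal/mol: to the tenth the barrier computed in the conductor-like model of toluene; without the 0.6 kcal/mol of the rule the gap is 0.6 kcal/mol.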